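`[H]/N=[C:7](N)\[C:2](=[N:6]/[H])[C:3](C)=[C:8](C)N`

Two bonds have to be dealt with before anything else is asked: C7-C8 forms and C2-C7 breaks. The whole step is `[H]/N=[C:7](N)\[C:2](=[N:6]/[H])[C:3](C)=[C:8](C)N>>[H]/N=[C:7](/N)[C@:8](C)(N)[C:3](C)=[C:2]=[NH:6]`.

Read from the drawing, the carbon C7 carries an amino group and an imine nitrogen, and in the reactant `[H]/N=[C:7](N)\[C:2](=[N:6]/[H])[C:3](C)=[C:8](C)N` it is attached to C2. In the product `[H]/N=[C:7](/N)[C@:8](C)(N)[C:3](C)=[C:2]=[NH:6]` the same carbon, with the same two nitrogens, is attached to C8, which also holds a methyl group and an amino group. C7 therefore changes its partner from one end of the chain C2, C3, C8 to the other end. The rest of the drawing adjusts to this. C3-C8 drops to a single bond, and C2-C3 rises to a double bond. C2 is left joined to two atoms only, C3 and N6. At the saddle point four of the five labelled atoms form a ring, and a bond that changes only in its computed order, C2-N6, lies outside it.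

What has to be known before any energy is quoted? The convention: barriers are counted from the minimum at the reactant end of the path; unless something else is named they are given in electronic energy, in the gas phase, at B3LYP-D3(BJ)/def2-SVP. The saddle point and the minima on both sides of it were optimised at that level, and each other level enters as a single point on those structures.

A sceptic then asks how firmly the height of this saddle point is tied to the level that found it. What does a change of level do to the number? For one of the two other levels, going from B3LYP-D3(BJ)/def2-SVP to M06-2X/def2-TZVP//B3LYP-D3(BJ)/def2-SVP, in electronic energy in the gas phase, raises the barrier, counted from the minimum at the reactant end of the path, by 3.3 kcal/mol. For the remaining one, going from B3LYP-D3(BJ)/def2-SVP to ωB97M-V/def2-TZVP//B3LYP-D3(BJ)/def2-SVP, in electronic energy in the gas phase, raises the barrier, counted from the minimum at the reactant end of the path, by 3.4 kcal/mol.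

And the heights themselves, in the same order of levels? For the passage of C7 across the chain, on the geometries optimised at B3LYP-D3(BJ)/def2-SVP, the saddle point's and those of the minima on both sides, the barrier in electronic energy above the minimum at the reactant end of the path in the gas phase comes to 77.2 kcal/mol at B3LYP-D3(BJ)/def2-SVP, 80.5 kcal/mol at M06-2X/def2-TZVP and 80.6 kcal/mol at ωB97M-V/def2-TZVP.

One question remains: where does the product end of the path lie against the reactant end? The geometry's own level yields a reaction energy of 19.2 kcal/mol in electronic energy between the minima at the two ends of the path at B3LYP-D3(BJ)/def2-SVP in the gas phase. The next single point puts beside it a reaction energy of 14.6 kcal/mol in electronic energy between the minima at the two ends of the path at M06-2X/def2-TZVP//B3LYP-D3(BJ)/def2-SVP in the gas phase. The remaining single point brings a reaction energy of 14.9 kcal/mol in electronic energy between the minima at the two ends of the path at ωB97M-V/def2-TZVP//B3LYP-D3(BJ)/def2-SVP in the gas phase.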